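Notes to self on this one. The forecaster could see the structures, the bonds that change, the level, the medium and what was asked; it could see no number from the calculation. The reaction as drawn: `n1(cc(nn1)CNC(c1nc2[n:7]cccn2c1)=O)Cc1c(cccc1)F.c1cc(F)ccc1[CH2:5][Br:9]>>c1cc(F)ccc1[CH2:5][n+:7]1c2n(ccc1)cc(n2)C(NCc1cn(nn1)Cc1ccccc1F)=O.[Br-:9]`.

What happens here is a displacement of halide from an alkyl halide by the ring nitrogen of a pyridine-type ring.

Reading the drawing: in the reactants C5 carries Br9, and N7 is a ring nitrogen in the six-membered ring of the fused bicycle. In the products N7 is bonded to C5 and bears a formal positive charge, and bromide stands apart as an anion. N7-C5 forms and C5-Br9 breaks.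

The forecaster expected the step to cost energy, since nothing would screen the charges of a new cation and anion. It reasoned that the bridgehead nitrogen would push electron density toward N7. It also thought that the carboxamide would withdraw some of that density. The forecaster argued that the neighbouring ring nitrogen would add mild lone-pair repulsion. The aryl ring should lower the barrier, and a bromide leaving group should help as well. The forecaster expected contacts between the two partners to add somewhat to the climb.

For the geometry, the forecaster reasoned that bromide would have to be pulled well away before the charge separation paid off. That should leave C5-Br9 strongly stretched. The forecaster thought the benzylic centre would tolerate a loose transition state, with N7-C5 remaining fairly long.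

The energies and geometries were produced by OrbMol v2 (a neural network potential). For the energies, barriers count from the partners' complex, in gas-phase electronic energy, save where noted. This step carries a 41.3 kcal/mol barrier; the blind guess of 20.0 kcal/mol for the barrier turned out 21.3 kcal/mol too low. One initial conformer underlies the barrier.

Now the two changing bonds, where GFN2-xTB gave the Wiberg bond orders and the charges. For the forming bond, the computation finds N7-C5 at 1.50 Å at the product end of the path. Opposite that stands N7-C5 at 1.92 Å in the transition structure. The guess of 2.08 Å for N7-C5 was 0.16 Å too long. The same saddle point has a bond order of 0.39 for N7-C5.

The breaking bond comes in with C5-Br9 measuring 1.97 Å at the path's reactant end. The saddle point carries a bond order of 0.40 for C5-Br9 in the transition state. Next comes C5-Br9 at 2.62 Å at the saddle; the forecast of 2.55 Å for C5-Br9 lay 0.07 Å too short. The potential mimics ωB97M-V with def2-TZVPD.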